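`CS/[CH:9]=[CH:3]/[CH:8]=[CH2:5].COC(=O)OC[CH:6]=[O:7]`

You keep seeing different numbers for the barrier of one step, so which one is the barrier? Let us take a single case and start with the drawings. One molecule is a chain of four carbons with two double bonds, and a methylthio group sits on its end carbon C9, while the other end, C5, is a bare methylene. The other molecule is an aldehyde: C6 is double-bonded to O7, and the neighbouring methylene carries a methyl carbonate group.

The reaction as drawn is `CS/[CH:9]=[CH:3]/[CH:8]=[CH2:5].COC(=O)OC[CH:6]=[O:7]>>COC(=O)OC[C@@H:6]1[C@@H:9](SC)[CH:3]=[CH:8][CH2:5][O:7]1`.

C9-C6 and C5-O7 are the new bonds, and they close a six-membered ring with O7 in it. C3-C8 rises to a double bond, while C9-C3, C8-C5 and C6-O7 drop to a single bond. The step drawn here, read from left to right, is a hetero-Diels-Alder reaction of a diene with a heterodienophile.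

From these structures alone, one would expect a step that releases energy. The forecaster reasoned that two pi bonds are traded for two sigma bonds. It reasoned that a carbon-oxygen double bond is spent for a single ether bond at O7, so the release should stay smaller than in an all-carbon case. Loss of conjugation in the diene should count against it as well. The forecaster reasoned that the methylthio group would raise the diene's occupied orbital and that the carbonate-bearing methylene would make the aldehyde a somewhat better acceptor. With no Lewis acid present, the barrier should stay that of a thermal, moderately polarized reaction.

Now we need a convention. The setting, unless another is named: electronic energy, ωB97M-V/def2-TZVP//B3LYP-D3(BJ)/def2-SVP, the gas phase, with a barrier measured from the separated molecules. The calculation gives the step a barrier that comes to 24.8 kcal/mol above the separated molecules, in electronic energy at ωB97M-V/def2-TZVP//B3LYP-D3(BJ)/def2-SVP in the gas phase. The blind forecast of 23.0 kcal/mol for the barrier in electronic energy above the separated molecules at ωB97M-V/def2-TZVP//B3LYP-D3(BJ)/def2-SVP in the gas phase came out 1.8 kcal/mol too low, which counts as a hit.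

Next comes the starting point of the count. The two partners can also start from the complex they form, and the same saddle point then carries a barrier that comes to 28.6 kcal/mol above the complex of the two partners, in electronic energy at ωB97M-V/def2-TZVP//B3LYP-D3(BJ)/def2-SVP in the gas phase. The gap between these two zeros can also be read at the level of the geometries. Counted from the complex of the two partners the barrier in electronic energy at B3LYP-D3(BJ)/def2-SVP in the gas phase is 6.8 kcal/mol higher than counted from the separated molecules. The depth of the complex is no sharp number here: in a double-zeta basis close partners borrow each other's basis functions, and that lowers both the complex and the transition state by a few kcal/mol against the separated molecules.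

Now keep the geometries and change only the level. The barrier in electronic energy above the separated molecules in the gas phase, always with the saddle point and the minima on both sides as optimised at B3LYP-D3(BJ)/def2-SVP, comes to 17.5 kcal/mol at B3LYP-D3(BJ)/def2-SVP, 23.3 kcal/mol at B3LYP-D3(BJ)/def2-TZVP, 21.8 kcal/mol at ωB97X-D/def2-SVP, 27.2 kcal/mol at ωB97X-D/def2-TZVP and 24.8 kcal/mol at ωB97M-V/def2-TZVP. Taken one at a time, set against B3LYP-D3(BJ)/def2-SVP, B3LYP-D3(BJ)/def2-TZVP//B3LYP-D3(BJ)/def2-SVP raises the barrier, counted from the separated molecules, by 5.8 kcal/mol; both barriers are in electronic energy in the gas phase. Next, set against B3LYP-D3(BJ)/def2-SVP, ωB97X-D/def2-SVP//B3LYP-D3(BJ)/def2-SVP raises the barrier, counted from the separated molecules, by 4.3 kcal/mol; both barriers are in electronic energy in the gas phase. Finally, set against B3LYP-D3(BJ)/def2-SVP, ωB97X-D/def2-TZVP//B3LYP-D3(BJ)/def2-SVP raises the barrier, counted from the separated molecules, by 9.7 kcal/mol; both barriers are in electronic energy in the gas phase.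

Solvent models are the last setting to change.
At B3LYP-D3(BJ)/def2-SVP, in electronic energy, a conductor-like polarizable continuum model of toluene in place of the gas phase raises the barrier, counted from the separated molecules, by 1.6 kcal/mol. At B3LYP-D3(BJ)/def2-SVP, in electronic energy, the SMD (solvation model based on density) continuum model of toluene in place of the gas phase raises the barrier, counted from the separated molecules, by 1.8 kcal/mol. At B3LYP-D3(BJ)/def2-SVP, in electronic energy, a conductor-like polarizable continuum model of acetonitrile in place of the gas phase raises the barrier, counted from the separated molecules, by 2.9 kcal/mol. At B3LYP-D3(BJ)/def2-SVP, in electronic energy, the SMD (solvation model based on density) continuum model of acetonitrile in place of the gas phase raises the barrier, counted from the separated molecules, by 3.1 kcal/mol.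

That leaves the question of where the step leads. The path ends with a reaction energy of -18.4 kcal/mol between the minima at the two ends of the path, in electronic energy at ωB97M-V/def2-TZVP//B3LYP-D3(BJ)/def2-SVP in the gas phase. The geometry's own level gives a reaction energy of -15.2 kcal/mol between the minima at the two ends of the path, in electronic energy at B3LYP-D3(BJ)/def2-SVP in the gas phase. The free molecules give a reaction energy of -27.9 kcal/mol between the separate, relaxed molecules of the two sides, in electronic energy at ωB97M-V/def2-TZVP//B3LYP-D3(BJ)/def2-SVP in the gas phase. The blind forecast of -19.0 kcal/mol for the reaction energy in electronic energy between the separate, relaxed molecules of the two sides at ωB97M-V/def2-TZVP//B3LYP-D3(BJ)/def2-SVP in the gas phase came out 8.9 kcal/mol too high.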